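Two bonds have to be made and one broken in `C1C[C:6](=[O+:3][O-:5])C1.C[OH:8]>>C[O:8][C:6]1([O:3][OH:5])CCC1`: C6-O8 and O5-H8 form, and O8-H8 breaks. As drawn, from left to right, this step is a gas-phase addition of the O-H bond of a single water or alcohol molecule across a carbonyl oxide. In the carbonyl oxide, C6 is a ring carbon doubly bonded to O3, which carries the positive formal charge, and O3 is in turn bonded to the terminal O5, which carries the negative one. The ring has four members, all of them carbon. In the alcohol, O8 bears a methyl group and H8.

On the other side of the arrow, the drawing has no formal charges at all. C6-O3 drops to a single bond, and C6 now has four neighbours: its two ring carbons, O3 and O8. The former H8 sits on O5, so the chain from C6 through O3 and O5 ends in a hydroperoxy group, while O8 keeps its methyl group and serves as the link between that group and the ring. The new bond to C6 and the transfer of H8 are therefore both part of this one drawn step.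

For what follows, barriers are counted from the complex of the two partners; unless something else is named they are given in electronic energy, in the gas phase, at B3LYP-D3(BJ)/def2-SVP. Throughout, bond orders are Wiberg bond orders in the IAO basis and charges are IAO charges.

The atoms to watch are C6, O8, O5 and H8, and in the calculation at 3% of the stretch of the path in which the bonds change the electronic energy at B3LYP-D3(BJ)/def2-SVP in the gas phase is 3.0 kcal/mol above the complex of the two partners, with C6-O8 at 2.32 Å (bond order 0.12), O5-H8 at 1.68 Å (0.16), O8-H8 at 1.01 Å (0.72).

Where along this stretch does the transition state lie? The transition state lies at 31% of the stretch of the path in which the bonds change. Judged by how far the bond changes have come, the transition state is early. How do C6, O8, O5 and H8 stand at that point? At 31% of the stretch of the path in which the bonds change the electronic energy at B3LYP-D3(BJ)/def2-SVP in the gas phase is 4.9 kcal/mol above the complex of the two partners, with C6-O8 at 2.03 Å (bond order 0.31), O5-H8 at 1.44 Å (0.29), O8-H8 at 1.08 Å (0.59). How high is the transition state? The calculation arrives at a barrier in electronic energy above the complex of the two partners at B3LYP-D3(BJ)/def2-SVP in the gas phase that comes to 4.9 kcal/mol. Beside it stands a barrier in electronic energy above the complex of the two partners at ωB97M-V/def2-TZVP//B3LYP-D3(BJ)/def2-SVP in the gas phase that comes to 5.4 kcal/mol.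

Do O5-H8 and O8-H8, the two bonds to the moving H8, change together or one after the other? Along the path O5-H8 and O8-H8 change together, and O5-H8 and O8-H8 are about equally far along at the transition state. At what point of the stretch is each of the three drawn bonds halfway through its change? O5-H8 is half changed at 41% of the stretch of the path in which the bonds change, O8-H8 is half changed at 42% of that stretch, and C6-O8 is half changed at 43% of that stretch. The path runs in one stage.

Back at C6, O8, O5 and H8, the optimised path has it that at 100% of the stretch of the path in which the bonds change the electronic energy at B3LYP-D3(BJ)/def2-SVP in the gas phase is 30.0 kcal/mol below the complex of the two partners, with C6-O8 at 1.42 Å (bond order 0.94), O5-H8 at 0.98 Å (0.80), O8-H8 at 1.85 Å (0.06). The point at 100% of that stretch is not the path's end: its energy stands 4.4 kcal/mol above the minimum at the product end of the path. The calculation gives a reaction energy of -34.4 kcal/mol in electronic energy between the minima at the two ends of the path at B3LYP-D3(BJ)/def2-SVP in the gas phase.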